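Question: which way round does `[CH2-][N+]#Cc1ccc(F)cc1` add across the terminal alkyne `C#CCOCC`, and what barrier does each orientation have?

Answer: the labelled ylide is `Fc1ccc([C:6]#[N+:2][CH2-:3])cc1`. Its carbon C6 carries the fluorophenyl ring and is bonded to N2, and N2 is bonded to the methylene end C3. The labelled alkyne is `CCOC[C:7]#[CH:4]`. Its carbon C4 is the terminal one and bears a hydrogen, while C7 bears the ethoxymethyl chain. Two bonds form on each path, and the two paths differ in which alkyne carbon goes to which end of the ylide. The path named substituted carbon at unsubstituted carbon is `Fc1ccc([C:6]#[N+:2][CH2-:3])cc1.CCOC[C:7]#[CH:4]>>CCOC[C:7]1=[CH:4][C:6](c2ccc(F)cc2)=[N:2][CH2:3]1`, where C6-C4 and C3-C7 form. The path named substituted carbon at substituted carbon is `Fc1ccc([C:6]#[N+:2][CH2-:3])cc1.CCOC[C:7]#[CH:4]>>CCOC[C:7]1=[CH:4][CH2:3][N:2]=[C:6]1c1ccc(F)cc1`, where C6-C7 and C3-C4 form. The two products, `CCOCC1=CC(c2ccc(F)cc2)=NC1` and `CCOCC1=CCN=C1c1ccc(F)cc1`, are each drawn as a five-membered ring.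

The forecaster reasoned that C3 was the nucleophilic end of the ylide and that C6 was the electrophilic end, which is probably mistaken, as the nucleophilic end of such a nitrile ylide is usually the nitrile carbon, here C6. From its premise, the forecaster reasoned that C3 should attack the exposed terminal carbon C4 and that C6 should pair with C7. The forecaster expected that the ether chain on C7 would hinder C3 on the other path. The forecaster judged that the substituted carbon at substituted carbon path would have the lower barrier. It also guessed a value for the gap between the two barriers.

Unless the sentence names something else, read every energy as electronic energy at ωB97M-V/def2-TZVP on geometries from B3LYP-D3(BJ)/def2-SVP in the gas phase and every barrier as measured from the separated molecules. On the order of the two barriers, the blind forecast that the substituted carbon at substituted carbon path would have the lower barrier holds: the barrier in electronic energy above the separated molecules at ωB97M-V/def2-TZVP//B3LYP-D3(BJ)/def2-SVP in the gas phase on the substituted carbon at substituted carbon path, 6.1 kcal/mol, is lower than that on the substituted carbon at unsubstituted carbon path, 7.4 kcal/mol. The blind forecast of 2.5 kcal/mol for the gap by which the substituted carbon at substituted carbon path would lie below the other, both barriers taken in electronic energy above the separated molecules at ωB97M-V/def2-TZVP//B3LYP-D3(BJ)/def2-SVP in the gas phase, came out 1.2 kcal/mol too large, which counts as a hit. The substituted carbon at substituted carbon path is favoured over the substituted carbon at unsubstituted carbon path, of the paths computed, and the barrier in electronic energy above the separated molecules at ωB97M-V/def2-TZVP//B3LYP-D3(BJ)/def2-SVP in the gas phase of the substituted carbon at unsubstituted carbon path lies 1.3 kcal/mol above that of the substituted carbon at substituted carbon path.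

What remains is to compare the two transition states. Charges are IAO charges and bond orders are Wiberg bond orders in the IAO basis, at B3LYP-D3(BJ)/def2-SVP. Both saddle points can be placed along their paths: the transition state is early in both paths. Now the forming bonds themselves. At the two saddle points, C6-C7 at the transition state of the substituted carbon at substituted carbon path, 2.51 Å, is longer than C3-C4, 2.43 Å, and C6-C4 at the transition state of the substituted carbon at unsubstituted carbon path, 2.44 Å, is shorter than C3-C7, 2.55 Å. In terms of progress, at the transition state of the substituted carbon at substituted carbon path, C3-C4 and C6-C7 are about equally far along, and at the transition state of the substituted carbon at unsubstituted carbon path, C6-C4 and C3-C7 are about equally far along.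

The charges come next, starting with the carbon that carries the fluorophenyl ring: the charge on C6 at the transition state of the substituted carbon at substituted carbon path, 0.01 e, and that at the transition state of the substituted carbon at unsubstituted carbon path, 0.03 e, are about the same. The methylene end shows a charge of -0.23 e on C3 at the transition state of the substituted carbon at substituted carbon path and a charge of -0.25 e on C3 at the transition state of the substituted carbon at unsubstituted carbon path.

Turning from the saddle points to the two ring products, the reaction energy in electronic energy between the separate, relaxed molecules of the two sides at ωB97M-V/def2-TZVP//B3LYP-D3(BJ)/def2-SVP in the gas phase on the substituted carbon at substituted carbon path, -97.2 kcal/mol, and that on the substituted carbon at unsubstituted carbon path, -97.8 kcal/mol, are about the same. A second pair of barriers closes the answer: the barrier in electronic energy above the separated molecules at B3LYP-D3(BJ)/def2-SVP in the gas phase on the substituted carbon at substituted carbon path, 1.5 kcal/mol, is lower than that on the substituted carbon at unsubstituted carbon path, 4.4 kcal/mol.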